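The task is to say how high the barrier lies and what the transition state looks like for the step `[Cl:7][C:6][Cl:5].CC[C:2]#[C:4]c1cc(F)cc(F)c1>>CC[C:2]1=[C:4](c2cc(F)cc(F)c2)[C@:6]1([Cl:7])[Cl:5]`.

The forecaster's first thought was that a carbon bearing two chlorine atoms should be a tame, electrophilic carbene, and that the alkyne should supply the electrons. As drawn, C6 carries Cl5 and Cl7 and nothing else. C2 carries an ethyl group, C4 carries a phenyl ring with two fluorine atoms, and C2 and C4 are joined by a triple bond. In the product C6 is bonded to both C2 and C4, so the bonds C6-C2 and C6-C4 form, and C2-C4 is drawn as a double bond. As drawn, from left to right, this step is an addition of a singlet carbene to an alkyne (a cyclopropene forms). Partner A is `[Cl:7][C:6][Cl:5]`, which bears Cl5, C6 and Cl7, and partner B is `CC[C:2]#[C:4]c1cc(F)cc(F)c1`, which bears C2 and C4.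

The forecaster reasoned that the empty orbital of the carbene would be stabilised by lone-pair donation from the chlorine atoms. It expected a sideways approach and two forming bonds of unequal length. The aryl ring on C4 was expected to delocalise any positive charge building at C4, although the two fluorine atoms might weaken that donation somewhat. C2 would have only its ethyl group to offer. The forecaster concluded that the carbene should lean toward C2. It expected C6-C2 to be the shorter distance and C6-C4 the longer one.

On the height of the barrier, the forecaster reasoned that an alkyne would bind its pi electrons more tightly than an alkene. It expected a real barrier above the separated molecules. It judged that this barrier should lie clearly above those for additions of this carbene to simple alkenes. The forecaster argued that a strongly exothermic step with a reactive carbene should have an early transition state. Both new bonds should still be long there, and the alkyne should have bent only slightly.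

Take the frontier orbitals first. The calculation places the HOMO of partner B at -6.6 eV at B3LYP-D3(BJ)/def2-SVP and the LUMO of partner A at -3.4 eV at B3LYP-D3(BJ)/def2-SVP. The other pairing has the HOMO of partner A at -7.1 eV at B3LYP-D3(BJ)/def2-SVP and the LUMO of partner B at -1.3 eV at B3LYP-D3(BJ)/def2-SVP. Of the two pairings, the gap from the HOMO of partner B to the LUMO of partner A at B3LYP-D3(BJ)/def2-SVP, 3.2 eV, is smaller than the gap from the HOMO of partner A to the LUMO of partner B at B3LYP-D3(BJ)/def2-SVP, 5.8 eV.

Now the energies. Unless something else is named, an energy here is an electronic energy at ωB97M-V/def2-TZVP on geometries from B3LYP-D3(BJ)/def2-SVP in the gas phase, and a barrier is counted from the separated molecules. For the overall change, the calculation arrives at a -69.6 kcal/mol reaction energy in electronic energy between the separate, relaxed molecules of the two sides at ωB97M-V/def2-TZVP//B3LYP-D3(BJ)/def2-SVP in the gas phase. Splitting the saddle point into its two partners, the electronic distortion energy of partner B at B3LYP-D3(BJ)/def2-SVP in the gas phase, 2.8 kcal/mol, is larger than that of partner A, 0.4 kcal/mol. Against this stands an electronic interaction energy of -8.7 kcal/mol between the two distorted partners at the transition state at B3LYP-D3(BJ)/def2-SVP in the gas phase. The step itself has a barrier in electronic energy above the complex of the two partners at ωB97M-V/def2-TZVP//B3LYP-D3(BJ)/def2-SVP in the gas phase that comes to 3.9 kcal/mol. The second way of counting gives a barrier in electronic energy above the separated molecules at ωB97M-V/def2-TZVP//B3LYP-D3(BJ)/def2-SVP in the gas phase that comes to -0.4 kcal/mol. The blind forecast of 7.0 kcal/mol for the barrier in electronic energy above the separated molecules at ωB97M-V/def2-TZVP//B3LYP-D3(BJ)/def2-SVP in the gas phase was 7.4 kcal/mol too high. The minus sign means that the saddle point lies below the separated molecules, which first bind to a complex 4.3 kcal/mol below them.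

Next comes the geometry of the saddle point. At the carbon bearing the ethyl group, the optimised structure has a C6-C2 distance of 2.63 Å at the transition state. The forecast of 2.25 Å for C6-C2 was 0.38 Å too short. At the carbon bearing the aryl ring, the computed structure has a C6-C4 distance of 2.31 Å. The forecast of 2.60 Å for C6-C4 was 0.29 Å too long. Set side by side, C6-C4 at the transition state, 2.31 Å, is shorter than C6-C2, 2.63 Å. For scale, the finished ring has a C6-C2 distance of 1.46 Å at the product end of the path and a C6-C4 distance of 1.45 Å.

What remains is the electronic state of the bonds at this point. Charges are IAO charges and bond orders are Wiberg bond orders in the IAO basis, at B3LYP-D3(BJ)/def2-SVP. The saddle point carries a bond order of 0.18 for C6-C2 at the transition state and a bond order of 0.22 for C6-C4. The alkyne unit has a bond order of 2.49 for C2-C4, and the carbene unit has a bond order of 1.21 for Cl7-C6 and a bond order of 1.21 for C6-Cl5. On the side of the charges, partner B has given up 0.15 e of charge at the transition state, and partner A has taken up 0.15 e of charge at the transition state. How far have the forming bonds come? C6-C2 has covered 16% of the way to its product bond order at the transition state, and C6-C4 has covered 19% of the way to its product bond order. On average the two forming bonds stand at 17% of their change in bond order, with a synchronicity of 0.89 at the transition state. The blind forecast that the transition state would be early holds: this is an early transition state.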